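Take the drawing as it stands: `COC/[CH:3]=[CH:7]/[CH:8]=[CH2:1].FC(F)[CH:9]=[O:6]>>COC[C@H:3]1[CH:7]=[CH:8][CH2:1][C@H:9](C(F)F)[O:6]1`. C3, at one end of the diene, carries a methoxymethyl group, C1 at the other end is a bare methylene, and the carbonyl carbon C9 carries a difluoromethyl group beside its oxygen O6. Which bonds have to change? C1-C9 forms and C3-O6 forms, closing a ring of six atoms. C8-C7 rises to a double bond, while C1-C8, C7-C3 and C9-O6 each drop to a single bond. The step drawn here, read from left to right, is a hetero-Diels-Alder reaction of a diene with a heterodienophile.

What might the structures alone suggest about the height of the climb and the energy of the end point? The forecaster reasoned that the difluoromethyl group would make the aldehyde a much better partner than a plain aliphatic aldehyde, and it expected a barrier considerably lower than that of an unactivated carbonyl. It reasoned that the step would trade two pi bonds for two sigma bonds with a strong carbon-oxygen single bond among them. The forecaster thought that the strong carbonyl pi bond would hold the energy release below that of all-carbon cases, and it expected a clearly downhill value short of extreme.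

Now a number has to answer, and first it must be said what kind of number. Energies are given in electronic energy at ωB97M-V/def2-TZVP//B3LYP-D3(BJ)/def2-SVP in the gas phase and a barrier is counted from the separated molecules, unless something else is named. On that footing the calculation finds a 15.4 kcal/mol barrier above the separated molecules, in electronic energy at ωB97M-V/def2-TZVP//B3LYP-D3(BJ)/def2-SVP in the gas phase. The blind forecast of 22.0 kcal/mol for the barrier in electronic energy above the separated molecules at ωB97M-V/def2-TZVP//B3LYP-D3(BJ)/def2-SVP in the gas phase lies 6.6 kcal/mol over the calculated value.

What changes once the nuclei may vibrate? Zero-point energy is the vibrational energy that a molecule keeps even in its lowest state. With it, the step has a 17.9 kcal/mol barrier above the separated molecules, in electronic energy with zero-point energy at ωB97M-V/def2-TZVP//B3LYP-D3(BJ)/def2-SVP in the gas phase. The enthalpy counterpart is a 16.7 kcal/mol barrier above the separated molecules, in enthalpy at ωB97M-V/def2-TZVP//B3LYP-D3(BJ)/def2-SVP in the gas phase. Free energy is the next question, and the harmonic treatment answers with a 32.1 kcal/mol barrier above the separated molecules, in free energy (harmonic, 1 atm) at ωB97M-V/def2-TZVP//B3LYP-D3(BJ)/def2-SVP in the gas phase. How much hangs on the low modes? A treatment of those modes brings a 32.4 kcal/mol barrier above the separated molecules, in free energy (low modes after Grimme, 1 atm) at ωB97M-V/def2-TZVP//B3LYP-D3(BJ)/def2-SVP in the gas phase. And the standard state? Changing it gives a 30.2 kcal/mol barrier above the separated molecules, in free energy (harmonic, 1 M) at ωB97M-V/def2-TZVP//B3LYP-D3(BJ)/def2-SVP in the gas phase. With the low modes treated as before, the figure is a 30.5 kcal/mol barrier above the separated molecules, in free energy (low modes after Grimme, 1 M) at ωB97M-V/def2-TZVP//B3LYP-D3(BJ)/def2-SVP in the gas phase.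

All of these used one level of theory, and a sceptic asks what another does on the same geometries. Level after level on the same structures (the saddle point and the minima on both sides, from B3LYP-D3(BJ)/def2-SVP), the barrier in electronic energy above the separated molecules in the gas phase reads 8.0 kcal/mol at B3LYP-D3(BJ)/def2-SVP, 13.0 kcal/mol at M06-2X/6-311+G(d,p), 15.1 kcal/mol at M06-2X/def2-TZVP and 15.4 kcal/mol at ωB97M-V/def2-TZVP. Each later level can be set against the first. Set against B3LYP-D3(BJ)/def2-SVP, M06-2X/6-311+G(d,p)//B3LYP-D3(BJ)/def2-SVP raises the barrier, counted from the separated molecules, by 5.0 kcal/mol; both barriers are in electronic energy in the gas phase. Set against B3LYP-D3(BJ)/def2-SVP, M06-2X/def2-TZVP//B3LYP-D3(BJ)/def2-SVP raises the barrier, counted from the separated molecules, by 7.1 kcal/mol; both barriers are in electronic energy in the gas phase.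

Where does the step lead? The step shows a reaction energy of -27.8 kcal/mol between the minima at the two ends of the path, in electronic energy at B3LYP-D3(BJ)/def2-SVP in the gas phase. The step carries a reaction energy of -31.0 kcal/mol between the minima at the two ends of the path, in electronic energy at ωB97M-V/def2-TZVP//B3LYP-D3(BJ)/def2-SVP in the gas phase. The calculation finds a reaction energy of -35.2 kcal/mol between the separate, relaxed molecules of the two sides, in electronic energy at ωB97M-V/def2-TZVP//B3LYP-D3(BJ)/def2-SVP in the gas phase. The blind forecast of -26.0 kcal/mol for the reaction energy in electronic energy between the separate, relaxed molecules of the two sides at ωB97M-V/def2-TZVP//B3LYP-D3(BJ)/def2-SVP in the gas phase lies 9.2 kcal/mol over the calculated value.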